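`c1ccc([N-:1][N+:7]#[CH:3])cc1.CS(=O)(=O)[C:2]#[N:6]`

Which groups sit on the reacting atoms? A phenyl ring sits on N1, a hydrogen on C3 and a methylsulfonyl group on C2, in the reaction as drawn: `c1ccc([N-:1][N+:7]#[CH:3])cc1.CS(=O)(=O)[C:2]#[N:6]>>CS(=O)(=O)[c:2]1[n:1](-c2ccccc2)[n:7][cH:3][n:6]1`.

As drawn, from left to right, this step is a 1,3-dipolar cycloaddition of a nitrile imine to a nitrile.

What is each molecule? The nitrile imine `c1ccc([N-:1][N+:7]#[CH:3])cc1` is an open chain of N1, N7 and C3. N1 carries a negative formal charge and N7 a positive one, and a triple bond joins N7 to C3. Its partner `CS(=O)(=O)[C:2]#[N:6]` is a nitrile: C2 is triply bonded to N6 and singly bonded to the sulfur, and that sulfur bears two oxygens and a methyl group. The right side holds one molecule, `CS(=O)(=O)[c:2]1[n:1](-c2ccccc2)[n:7][cH:3][n:6]1`, and it has no formal charges.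

Which bonds are new? Two bonds form. N1-C2 joins the nitrogen that bore the negative charge to the nitrile carbon. C3-N6 joins the carbon that bears the hydrogen to the nitrile nitrogen.

What do the new bonds build? The product has a ring of five atoms, three nitrogens and two carbons. It runs through N1, C2, N6, C3 and N7. The phenyl ring and the methylsulfonyl group now stand on neighbouring ring atoms, N1 and C2.

Which bonds are gone? As drawn, no atom pair comes apart. C3-N7 and N6-C2 are triple on the left and ring bonds on the right.

By reaction energy is meant the difference between the separate, relaxed molecules of the two sides; one set of geometries, optimised at B3LYP-D3(BJ)/def2-SVP, serves both levels; all energies are electronic energies in the gas phase.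

The reaction energy of this step is -91.9 kcal/mol at B3LYP-D3(BJ)/def2-SVP, -81.4 kcal/mol at B3LYP-D3(BJ)/def2-TZVP; that is a shift of +10.5 kcal/mol.

Over 63 counted steps of this class, the shift has its median at +9.2 kcal/mol; +8.1 kcal/mol to +10.5 kcal/mol holds eight of ten; among those counted, this step lies at the upper end of that span.

For a further step of this class, add 9.2 kcal/mol to the value at B3LYP-D3(BJ)/def2-SVP, and the result estimates its reaction energy at B3LYP-D3(BJ)/def2-TZVP, usually to within 1.3 kcal/mol (how far the span above reaches from its median); such a margin covers the move from one level to the other and says nothing of the error left at the second.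

Worked on this step, -91.9 kcal/mol plus 9.2 kcal/mol makes -82.7 kcal/mol; the calculation at B3LYP-D3(BJ)/def2-TZVP has -81.4 kcal/mol; 1.3 kcal/mol apart, inside the margin.

How often such an estimate holds was counted on some computed cases of the class; for further cases it may hold less often.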